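`c1ccc(O[C@H:1]([CH2:4][CH:5]=[CH2:3])[CH:8]=[CH2:7])cc1>>c1ccc(O/[CH:1]=[CH:8]/[CH2:7][CH2:3][CH:5]=[CH2:4])cc1`

`FC(F)(F)c1ccc([C@H:1]([CH2:4][CH:5]=[CH2:3])[CH:8]=[CH2:7])cc1>>FC(F)(F)c1ccc(/[CH:1]=[CH:8]/[CH2:7][CH2:3][CH:5]=[CH2:4])cc1`

Taken from left to right as drawn, each of the two reactions is a Cope rearrangement.

Single change between the two: the group on C1. The phenoxy member has a phenoxy group there, with its oxygen on C1 and the benzene ring on that oxygen. The 4-(trifluoromethyl)phenyl member has a 4-(trifluoromethyl)phenyl group there, with a ring carbon on C1 and the trifluoromethyl group on the ring carbon opposite.

Left-hand side, both members: an open chain of six carbons, read as C3, C5, C4, C1, C8, C7, with a double bond at each end, one between C3 and C5 and one between C8 and C7. C4 is a methylene group. C1 holds C4, C8, one hydrogen and the varied group, and it is a stereocentre.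

Right-hand side, both members: the same six carbons, now in the chain order C4, C5, C3, C7, C8, C1. C3-C7 forms and C4-C1 breaks. C5-C4 rises to a double bond and so does C1-C8, while C3-C5 and C8-C7 each drop to a single bond.

Where the varied group sits: directly on C1, an atom whose bonds change, on both sides. On the left-hand side C1 is the stereocentre. On the right-hand side C1 is the chain end, double-bonded to C8, and the stereocentre is gone.

Lower means more negative or less positive, and a lower member is named only where the two differ by more than 1.0 kcal/mol; the same structures, those optimised at B3LYP-D3(BJ)/def2-SVP, are used at both levels; the reaction energies compared are electronic ones, for the gas phase; right-hand side less left-hand side, taken between the reactant and the product, each at its lowest located minimum: that is either member's reaction energy.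

For the reaction energy at B3LYP/def2-SVP the calculation returns -3.0 kcal/mol for the phenoxy member and -8.0 kcal/mol for the 4-(trifluoromethyl)phenyl member: the 4-(trifluoromethyl)phenyl member is lower in reaction energy by 5.0 kcal/mol.

The phenoxy member's reaction energy at B3LYP-D3(BJ)/def2-SVP amounts to -2.4 kcal/mol, the 4-(trifluoromethyl)phenyl member's to -5.8 kcal/mol; the two differ by 3.4 kcal/mol, with the 4-(trifluoromethyl)phenyl member the lower.

Subtracting the phenoxy member's reaction energy from the 4-(trifluoromethyl)phenyl member's gives the energy of a formal exchange: the 4-(trifluoromethyl)phenyl member's reaction forwards, the phenoxy member's backwards.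

Between B3LYP/def2-SVP and B3LYP-D3(BJ)/def2-SVP the shifts in reaction energy are +0.6 kcal/mol for the phenoxy member, +2.2 kcal/mol for the 4-(trifluoromethyl)phenyl member; the difference between the two changes by 1.6 kcal/mol, from -5.0 kcal/mol to -3.4 kcal/mol.

For 265 counted pairs from 208 reactions of the class, the median shift of a reaction energy is 1.2 kcal/mol in size, the median change of a difference 0.9 kcal/mol; eight in ten differences change by 1.6 kcal/mol or less; of 212 pairs with a lower member at B3LYP/def2-SVP, that member is still the lower at B3LYP-D3(BJ)/def2-SVP in 169, the other one in 2, and the call is too close in 41; this pair is one of the pairs counted for the class.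

Given a further pair from this class, estimate the difference at B3LYP-D3(BJ)/def2-SVP by the one at B3LYP/def2-SVP; eight times out of ten the two lie within 1.6 kcal/mol; in 169 of the 212 ranked pairs the lower member stays the same; one reaction energy alone shifts by 1.2 kcal/mol in the median, more than the 0.9 kcal/mol of a difference but short of double; the accuracy of either level is not what these counts test.

Carried over unchanged, this pair's difference would be off by 1.6 kcal/mol, within the 1.6 kcal/mol allowed; the ranking is the same both times: the 4-(trifluoromethyl)phenyl member lies lower at B3LYP/def2-SVP and at B3LYP-D3(BJ)/def2-SVP.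

How often such an estimate holds was counted on some computed cases of the class; for further cases it may hold less often.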